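You asked: which end of the alkyne bonds to which end of its partner here, and how high is the barrier for each pairing?

Start with what the drawing shows. One partner is `[CH:6]#[N+:4][NH-:1]`. Its carbon C6 carries one hydrogen and is triple-bonded to N4, the atom with the positive formal charge, while N1 carries one hydrogen and the negative formal charge. The other partner is `N#Cc1cccc([C:5]#[CH:9])c1`. Its terminal carbon C9 carries a hydrogen, and C5 carries the benzene ring, which has a cyano group meta to the alkyne.

Each partner offers two reacting ends, and that gives two ways to pair them. On the substituted carbon at carbon path, drawn as `[CH:6]#[N+:4][NH-:1].N#Cc1cccc([C:5]#[CH:9])c1>>N#Cc1cccc(-[c:5]2[cH:6][n:4][nH:1][cH:9]2)c1`, C6-C5 forms and N1-C9 forms. On the substituted carbon at nitrogen path, drawn as `[CH:6]#[N+:4][NH-:1].N#Cc1cccc([C:5]#[CH:9])c1>>N#Cc1cccc(-[c:5]2[nH:1][n:4][cH:6][cH:9]2)c1`, C6-C9 forms and N1-C5 forms. The products differ in their connections: in `N#Cc1cccc(-[c:5]2[cH:6][n:4][nH:1][cH:9]2)c1` C5 is bonded to C6 and C9, and in `N#Cc1cccc(-[c:5]2[cH:9][cH:6][n:4][nH:1]2)c1` C5 is bonded to N1 and C9. Either product has a new ring of five atoms.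

What should one look for before any energy is known? From the structures one would expect the answer to come from the electronic asymmetry of the two partners. The forecaster reasoned that the highest filled orbital of the dipole would have its largest lobe on C6. It reasoned that C6 would be the nucleophilic end and lead the attack. The forecaster expected that C9 would have the larger lobe in the empty orbital of the alkyne. The forecaster judged that C6 with C9 and N1 with C5 would be the best matched pairing. The forecaster expected that the substituted carbon at nitrogen path would have the lower barrier by a definite gap.

Energies are given in electronic energy at ωB97M-V/def2-TZVP//B3LYP-D3(BJ)/def2-SVP in the gas phase and a barrier is counted from the separated molecules, unless something else is named. On the ordering of the two barriers, the blind forecast that the substituted carbon at nitrogen path would have the lower barrier holds: the barrier in electronic energy above the separated molecules at ωB97M-V/def2-TZVP//B3LYP-D3(BJ)/def2-SVP in the gas phase on the substituted carbon at carbon path, 8.9 kcal/mol, is higher than that on the substituted carbon at nitrogen path, 7.8 kcal/mol. As for the size of the gap, the blind forecast of 2.0 kcal/mol for the gap by which the substituted carbon at nitrogen path would lie below the other, both barriers taken in electronic energy above the separated molecules at ωB97M-V/def2-TZVP//B3LYP-D3(BJ)/def2-SVP in the gas phase, came out 0.9 kcal/mol too large, which counts as a hit.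

Now walk along each path to its transition state, where the reacting atoms form a ring of five atoms. The optimised structure on one side has 2.36 Å for C6-C5 and 2.34 Å for N1-C9 at the transition state of the substituted carbon at carbon path. The optimised structure on the other side has 2.30 Å for C6-C9 and 2.50 Å for N1-C5 at the transition state of the substituted carbon at nitrogen path.

To say how far these bonds have come, we need a yardstick: by bond order is meant the Wiberg bond order in the IAO basis, at B3LYP-D3(BJ)/def2-SVP. Measured this way, N1-C9 and C6-C5 are about equally far along at the transition state of the substituted carbon at carbon path. The mean share of their change in bond order that the two forming bonds have made at the transition state of the substituted carbon at carbon path, 17%, and that at the transition state of the substituted carbon at nitrogen path, 15%, are about the same. For the balance between the two forming bonds, the synchronicity at the transition state of the substituted carbon at nitrogen path, 0.84, is smaller than that at the transition state of the substituted carbon at carbon path, 0.99. And for the place of these saddle points on the way from reactants to product, the transition state is early in both paths.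

Now set the two paths side by side: the substituted carbon at nitrogen path is favoured over the substituted carbon at carbon path, of the paths computed, and the barrier in electronic energy above the separated molecules at ωB97M-V/def2-TZVP//B3LYP-D3(BJ)/def2-SVP in the gas phase of the substituted carbon at nitrogen path lies 1.1 kcal/mol below that of the substituted carbon at carbon path.

What about the two products? The reaction energy in electronic energy between the separate, relaxed molecules of the two sides at ωB97M-V/def2-TZVP//B3LYP-D3(BJ)/def2-SVP in the gas phase on the substituted carbon at carbon path, -111.4 kcal/mol, and that on the substituted carbon at nitrogen path, -111.4 kcal/mol, are about the same.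

For a second reading of the same two saddle points, the barrier in electronic energy above the separated molecules at B3LYP-D3(BJ)/def2-SVP in the gas phase on the substituted carbon at carbon path, 6.2 kcal/mol, is higher than that on the substituted carbon at nitrogen path, 4.5 kcal/mol.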